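Two bonds change in the step `C1CCC(CC)([N:6]2CCC3(C(=O)NC[C@H]3c3ccc(F)cc3)CC2)CC1.[CH3:5][Br:8]>>CCC1([N@+:6]2([CH3:5])CC[C@@]3(CC2)C(=O)NC[C@H]3c2ccc(F)cc2)CCCCC1.[Br-:8]`: N6-C5 forms and C5-Br8 breaks. What happens here is a halide displacement at carbon by a tertiary amine. The substrate supplies N6, and the bromomethane supplies C5 and Br8. In the drawing, N6 belongs to a six-membered ring and carries three carbon substituents: two ring methylene groups and a cyclohexane carbon that bears an ethyl group. The six-membered ring shares its spiro carbon with a five-membered ring that contains an amide group and bears a fluorophenyl group. C5 carries three hydrogens and Br8. In the product, N6 has four carbon substituents and a formal positive charge, and bromide stands apart as the anion. The drawing fixes which atoms are joined, but it gives no distances or energies.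

How long are the two reacting bonds at the transition state? The optimised structure has 2.05 Å for N6-C5 and 2.43 Å for C5-Br8 at the transition state. Set beside these, the computation yields C5-Br8 of length 1.94 Å at the start of the path, and N6-C5 at 1.50 Å at the product end of the path.

What do the electronic descriptors add to these distances? Here, GFN2-xTB provided charges and Wiberg bond orders. The computed structure carries an N6-C5 bond order of 0.33 in the transition state, beside a C5-Br8 bond order of 0.60.

Which partner gives up charge, and which takes it up? The substrate has given up charge at the saddle point, and the bromomethane has taken up charge at the saddle point.

How high, finally, is the step? Behind the geometries and energies stands OrbMol v2 (a neural network potential). Throughout, gas-phase electronic energy is meant, measured from the complex of both partners, where nothing else is named. For this one step, the computation shows a barrier of 30.0 kcal/mol. A single initial conformer underlies the barrier. The potential was fitted to ωB97M-V/def2-TZVPD.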